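Notes to self, the step as drawn: `CO[C@@H:6]1[C:3](=O)[CH:5]=[C:8]1c1cccnc1>>CO/[CH:6]=[C:8](/c1cccnc1)[CH:5]=[C:3]=O`.

The forecaster thought the substituents should all help this ring open. It mistakenly pictured a twist of the ring that would carry the methoxy group outward; the drawn product has that group cis to the ketene, so it turns inward. Before following that further, here is what the drawing itself says. The reactant has a four-membered ring. C3 is the carbonyl carbon of that ring, and it is joined to both C5 and C6. C6 carries the methoxy group and one hydrogen, C8 carries the pyridine ring, and C5 carries one hydrogen. The ring double bond runs between C5 and C8. In the product the ring is gone: C3-C6 breaks, C5-C8 drops to a single bond, and both C8-C6 and C3-C5 rise to double bonds. C3 keeps its oxygen.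

As drawn, from left to right, this step is an electrocyclic ring opening of a cyclobutenone to a vinylketene.

Back to the forecaster. It reasoned that the methoxy oxygen would donate into the developing p orbital on C6 as the sigma bond stretched. From its mistaken picture of the twist, the forecaster reasoned that an outward rotation would lower the barrier relative to an unsubstituted ring. It expected the pyridyl group on C8 to conjugate with the half-formed diene at the transition state. The forecaster argued that this should give further stabilization. The forecaster concluded that the barrier should come out well below that of a plain cyclobutene. For the geometry it expected C3-C6 to start as a normal single bond and to stretch well beyond that at the transition state. The forecaster judged that the ring twist and the rehybridization would be roughly midway there. It concluded that the transition state should be central and neither clearly early nor clearly late.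

Now to the calculation. The path has a single stage, and the saddle point carries a single imaginary frequency of 625i cm-1.

Energies next, and the convention comes with them: the level is ωB97M-V/def2-TZVP//B3LYP-D3(BJ)/def2-SVP in the gas phase and the energies are given in electronic energy, unless something else is named; a barrier is counted from the reactant at its lowest located minimum. Across the whole step, the calculation arrives at a reaction energy in electronic energy between the separate, relaxed molecules of the two sides at ωB97M-V/def2-TZVP//B3LYP-D3(BJ)/def2-SVP in the gas phase that comes to -1.7 kcal/mol.

Two continuum checks on the climb come next. Going from the gas phase to a conductor-like polarizable continuum model of acetonitrile at B3LYP-D3(BJ)/def2-SVP, in electronic energy, moves the barrier, counted from the reactant at its lowest located minimum, by 1.0 kcal/mol, which counts as about the same. In the second check, going from the gas phase to the SMD (solvation model based on density) continuum model of acetonitrile at B3LYP-D3(BJ)/def2-SVP, in electronic energy, raises the barrier, counted from the reactant at its lowest located minimum, by 1.3 kcal/mol.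

For the height itself, keeping the structures of the saddle point and of the minima on both sides as B3LYP-D3(BJ)/def2-SVP gave them, the barrier in electronic energy above the reactant at its lowest located minimum in the gas phase is 33.1 kcal/mol at B3LYP-D3(BJ)/def2-SVP, 32.0 kcal/mol at B3LYP-D3(BJ)/def2-TZVP, 35.9 kcal/mol at PBE0-D3(BJ)/def2-SVP, 34.7 kcal/mol at PBE0-D3(BJ)/def2-TZVP and 37.4 kcal/mol at ωB97M-V/def2-TZVP. The blind forecast of 25.0 kcal/mol for the barrier in electronic energy above the reactant at its lowest located minimum at ωB97M-V/def2-TZVP//B3LYP-D3(BJ)/def2-SVP in the gas phase was 12.4 kcal/mol too low.

Then the breaking bond, the one length to follow here. The optimised path has C3-C6 at 1.58 Å at the reactant end of the path and C3-C6 at 2.12 Å at the transition state. The forecast of 2.10 Å for C3-C6 was 0.02 Å too short, which counts as a hit.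

Bond orders and charges come next, with a note on what they mean: by bond order is meant the Wiberg bond order in the IAO basis, by charge the IAO charge, at B3LYP-D3(BJ)/def2-SVP. The breaking bond shows a C3-C6 bond order of 0.40 at the transition state, and C3-C6 has made 57% of its change in bond order. The other three bonds on the list stand at a C3-C5 bond order of 1.35, a C8-C6 bond order of 1.23 and a C5-C8 bond order of 1.33. The two ends of the breaking bond carry these charges: for the carbonyl carbon, a charge of 0.34 e on C3 at the reactant end of the path and a charge of 0.37 e on C3 at the transition state. For the methoxy-bearing carbon the pair is a charge of 0.03 e on C6 at the reactant end of the path and a charge of -0.01 e on C6 at the transition state.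

As for the place of the saddle point along the path, the blind forecast that the transition state would be central holds: the transition state is central.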